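`O[C@@H]1[CH2:7][N:1]([C:4]([c:2]2ccc(C#Cc3ccc(cc3)OC)c[cH:3]2)=[O:5])[CH2:6]CC1`

Begin with what stays the same on both sides of the step: every bond, from the methoxy group on its benzene ring, through the alkyne, to the second benzene ring, the carbonyl at C4 and the piperidine ring with its hydroxyl on the carbon next to C7. Here is the molecule: `O[C@@H]1[CH2:7][N:1]([C:4]([c:2]2ccc(C#Cc3ccc(cc3)OC)c[cH:3]2)=[O:5])[CH2:6]CC1`. What moves? Look at C4-N1, the link from the carbonyl carbon to the ring nitrogen. The step is a turn around the carbon-nitrogen bond of a tertiary amide. C4 carries O5 and C2, and N1 carries C6 and C7. A neural network potential named OrbMol v2 produced both energies and geometries.

The forecaster had the drawing, the kind of step and a note on the starting form, and no number. It reasoned that the nitrogen lone pair fed the carbonyl across C4-N1, and that turning the ring through the perpendicular removed that overlap, so lost resonance made up most of the barrier. It judged that the aryl group, pushed out of the amide plane by C6 and C7, left the start somewhat strained and could regain conjugation with the carbonyl at the saddle point, and both effects pulled the barrier below that of simple aliphatic amides. The distant para alkynyl group with its methoxy donor seemed nearly neutral, and the hydroxyl seemed able to shift the barrier only a little through a weak hydrogen bond to O5 or the nitrogen. It pictured N1 turning pyramidal at the transition state, with the lone pair anti to the oxygen on the cheaper path in the gas phase. It took the start and end rotamers to be nearly equal, and it expected the axis to stretch as it became a single bond to a pyramidal nitrogen.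

Now turn to the calculation. What happens along the axis? C4-N1 measures 1.44 Å at the saddle, against 1.37 Å in the first minimum and 1.37 Å in the second minimum. The forecast of 1.45 Å for the axis at the transition state came out 0.01 Å too long. What about the nitrogen itself? In the first minimum the sum of the three bond angles at N1 is 357°, at the transition state about 330°, in the second minimum 358°. Does the carbonyl join in? C4-O5 passes from 1.22 Å in the first minimum to 1.21 Å at the saddle point and to 1.22 Å in the second minimum. And the link to the benzene ring? C4-C2 is 1.50 Å in the first minimum, 1.49 Å at the transition state and 1.50 Å in the second minimum. The group joined through C2-C4 turns as well, and the departure from flat about C2-C4 goes from about 50° through about 0° at the transition state to about 50°. Which atoms change sides? C7 and C6 trade places: C7 is on the side of O5 in the first minimum, C6 in the second minimum. Follow them by their angles. In the first minimum the dihedral angle O5-C4-N1-C6 is about 155°, at the saddle point 62°, in the second minimum about 5°. In the first minimum the torsion angle O5-C4-N1-C7 is about -5°, at the saddle point -61°, in the second minimum about -155°. At the saddle point C7 and C6 straddle the carbonyl plane and lean toward O5.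

What does the passage cost? The zero is the starting form, in gas-phase electronic energy, unless noted. The computation finds a climb of 11.1 kcal/mol in electronic energy to the saddle point. The barrier belongs to a single initial conformer. On the barrier in electronic energy the forecaster offered 14.0 kcal/mol, which is 2.9 kcal/mol too high. With thermal terms the figure becomes 11.2 kcal/mol as the free energy of activation at 298 K and one atmosphere (Grimme's treatment of low modes). OrbMol v2 imitates ωB97M-V with def2-TZVPD. And where does the step finish? The end lies at -0.3 kcal/mol in electronic energy against the start, which counts as level. The free energy of the step at 298 K comes to -0.2 kcal/mol. Just one of the two ways over the top was computed.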